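`COC(=O)C[N+:2](=[CH2:7])[O-:6].FC[C:3]#[CH:5]`

All right, let us begin with the ring of five atoms in which the bonds change: C7, N2 and O6 belong to one molecule, C3 and C5 to the other. On the board we write the reaction as drawn, `COC(=O)C[N+:2](=[CH2:7])[O-:6].FC[C:3]#[CH:5]>>COC(=O)C[N:2]1[CH2:7][CH:5]=[C:3](CF)[O:6]1`. As drawn, from left to right, this step is a 1,3-dipolar cycloaddition of a nitrone to an alkyne.

Let us read the left side atom by atom. In the nitrone, N2 carries a formal positive charge and O6 a formal negative one. N2 is double-bonded to C7, a methylene end, and singly bonded to O6; its third substituent is a methylene carbon that leads to the methyl ester group. In the alkyne, C5 is the terminal carbon with its hydrogen, and C3 is the inner carbon, which carries the fluoromethyl group.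

On the right side we count a five-membered ring with one nitrogen, one oxygen and three carbons. The drawing tells us which links are new: C7-C5 forms and O6-C3 forms. C7-N2 drops to a single bond, and C5-C3 drops to a double bond. The ester arm stays on N2, the fluoromethyl group stays on C3, and both formal charges are gone from the drawing.

We need two conventions on the board now. Unless the sentence names something else, read every energy as electronic energy at B3LYP-D3(BJ)/def2-SVP in the gas phase and every barrier as measured from the complex of the two partners. By bond order is meant the Wiberg bond order in the IAO basis.

Let us put our eyes on the pairs C7 with C5 and O6 with C3. Once 1% of the stretch of the path in which the bonds change lies behind, the electronic energy at B3LYP-D3(BJ)/def2-SVP in the gas phase has come to 4.2 kcal/mol above the complex of the two partners; C7-C5 measures 2.68 Å (bond order 0.06), O6-C3 measures 2.54 Å (0.06).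

Where does the transition state lie? The transition state comes at 38% of the stretch of the path in which the bonds change. Along the path the bonds change in one stage.

How high is this saddle point? The climb to it comes out as an 11.4 kcal/mol barrier above the complex of the two partners, in electronic energy at B3LYP-D3(BJ)/def2-SVP in the gas phase. Beside it stands a 14.5 kcal/mol barrier above the complex of the two partners, in electronic energy at ωB97M-V/def2-TZVP//B3LYP-D3(BJ)/def2-SVP in the gas phase.

How far have the two forming bonds come at the transition state? The two forming bonds have made 30% of their change in bond order at the transition state, on average: by that measure (under 40% early, over 60% late) it is early; where it lies on the way, in per cent of the stretch, is another measure.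

Past the saddle point, we return to the same four atoms, C7, C5, O6 and C3. Once 74% of the stretch of the path in which the bonds change lies behind, the electronic energy at B3LYP-D3(BJ)/def2-SVP in the gas phase has come to 10.3 kcal/mol below the complex of the two partners; C7-C5 measures 1.67 Å (bond order 0.87), O6-C3 measures 1.83 Å (0.69). The path goes on beyond the point at 74% of that stretch: the energy there is still 36.2 kcal/mol above the minimum at the product end of the path. The calculation gives a reaction energy of -46.5 kcal/mol between the minima at the two ends of the path, in electronic energy at B3LYP-D3(BJ)/def2-SVP in the gas phase.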